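`N#C[C@H:7]1[C:8](=O)[CH:9]=[C:2]1C=O`

I look at the ring as drawn. It has four atoms: C7, C8, C9 and C2. C7 carries a cyano group and a hydrogen. C8 is a carbonyl carbon. C9 carries one hydrogen. C2 carries a formyl group, and C9 and C2 share the ring double bond. The step as drawn is `N#C[C@H:7]1[C:8](=O)[CH:9]=[C:2]1C=O>>N#C/[CH:7]=[C:2](\C=O)[CH:9]=[C:8]=O`. As drawn, from left to right, this step is an electrocyclic ring opening of a cyclobutenone to a vinylketene.

I read the changes off the drawing. C8-C7 breaks. C8-C9 rises to a double bond. C9-C2 drops to a single bond. C2-C7 rises to a double bond. C8 keeps its oxygen, so a ketene stands at C8 and C9. The cyano group stays on C7, and the formyl group stays on C2.

What should this cost? The forecaster reasoned that opening the four-membered ring should make the step strongly downhill. It argued that this would pull the barrier down. The forecaster expected the cyano group and the formyl group to lower the barrier somewhat by conjugation. The forecaster judged that the twist at C7 would be part of the same motion as the stretch of C8-C7. It concluded that the path should run smoothly through a single transition state, in one stage. The forecaster reasoned that a real sigma bond would have to break before much conjugation could build, so the transition state should sit roughly midway.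

Now I walk the path. Barriers are counted from the minimum at the reactant end of the path; unless something else is named they are given in electronic energy, in the gas phase, at B3LYP-D3(BJ)/def2-SVP. Charges are IAO charges and bond orders are Wiberg bond orders in the IAO basis. I fix on C8-C7, the bond that breaks. At 27% of the stretch of the path in which the bonds change the electronic energy at B3LYP-D3(BJ)/def2-SVP in the gas phase is 11.0 kcal/mol above the minimum at the reactant end of the path, with C8-C7 at 1.85 Å (bond order 0.69).

Where does the transition state lie? The transition state comes at 54% of the stretch of the path in which the bonds change. I check C8-C7 again: at 54% of the stretch of the path in which the bonds change the electronic energy at B3LYP-D3(BJ)/def2-SVP in the gas phase is 16.4 kcal/mol above the minimum at the reactant end of the path, with C8-C7 at 2.09 Å (bond order 0.42). Looking onward, at 54% of that stretch the path is not yet at its end: the energy there lies 32.3 kcal/mol above the minimum at the product end of the path. The whole step comes with a reaction energy in electronic energy between the minima at the two ends of the path at B3LYP-D3(BJ)/def2-SVP in the gas phase that comes to -15.9 kcal/mol.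

How high is the barrier? The calculation finds a barrier of 20.4 kcal/mol in electronic energy above the minimum at the reactant end of the path at ωB97M-V/def2-TZVP//B3LYP-D3(BJ)/def2-SVP in the gas phase. Alongside it stands a barrier of 16.4 kcal/mol in electronic energy above the minimum at the reactant end of the path at B3LYP-D3(BJ)/def2-SVP in the gas phase. The blind forecast of 26.0 kcal/mol for the barrier in electronic energy above the minimum at the reactant end of the path at B3LYP-D3(BJ)/def2-SVP in the gas phase lies 9.6 kcal/mol over the calculated value.

And the position of the saddle point? The blind forecast that the transition state would be central holds: judged by how far the bond change has come at the transition state, 55% (under 40% early, over 60% late), the transition state is central; the per cent of the stretch says where it lies on the way, which is another measure. As for the shape of the path, the blind forecast that the path would run in one stage holds: along the path the bonds change in one stage.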